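Start with what sits on the reacting atoms. In `CC(=O)[C:9]#[N+:3][S-:2]` the carbon C9 carries an acetyl group, and the chain runs on through N3, drawn with a positive charge, to S2, drawn with a negative charge. In `FC(F)(F)Oc1ccc([C:5]#[N:6])cc1` the carbon C5 carries a benzene ring with a trifluoromethoxy group in the para position, and N6 is the nitrogen of the cyano group, with nothing else on it. The whole change as drawn is `CC(=O)[C:9]#[N+:3][S-:2].FC(F)(F)Oc1ccc([C:5]#[N:6])cc1>>CC(=O)[c:9]1[n:3][s:2][c:5](-c2ccc(OC(F)(F)F)cc2)[n:6]1`.

The step drawn here, read from left to right, is a 1,3-dipolar cycloaddition of a nitrile sulfide to a nitrile.

Reading the labels, C9-N6 is a new bond and S2-C5 is a new bond. The product has a five-membered ring, with the acetyl group and the aryl ring attached to it.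

A chemist who makes rings like this meets a barrier as a single number, yet that number always belongs to a level. The saddle point and the minima on both sides were optimised at B3LYP-D3(BJ)/def2-SVP, and every other level here is a single point on those structures. For the energies that come next, the level is B3LYP-D3(BJ)/def2-SVP in the gas phase and the energies are given in electronic energy, unless something else is named; a barrier is counted from the separated molecules. How far does the barrier of this one step shift when those structures are kept and the energy is taken at another level? Which way does each shift go?

Take the level whose name differs only in the basis set. Going from B3LYP-D3(BJ)/def2-SVP to B3LYP-D3(BJ)/6-31G(d)//B3LYP-D3(BJ)/def2-SVP, in electronic energy in the gas phase, moves the barrier, counted from the separated molecules, by 0.8 kcal/mol, which counts as about the same. Now keep that basis set and change the functional. Going from B3LYP-D3(BJ)/def2-SVP to M06-2X/6-31G(d)//B3LYP-D3(BJ)/def2-SVP, in electronic energy in the gas phase, raises the barrier, counted from the separated molecules, by 4.1 kcal/mol. Then comes another functional again, with a different basis set. Going from B3LYP-D3(BJ)/def2-SVP to ωB97M-V/def2-TZVP//B3LYP-D3(BJ)/def2-SVP, in electronic energy in the gas phase, raises the barrier, counted from the separated molecules, by 4.0 kcal/mol.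

Now for the barriers themselves. Keeping the structures of the saddle point and of the minima on both sides as B3LYP-D3(BJ)/def2-SVP gave them, the barrier in electronic energy above the separated molecules in the gas phase is 2.6 kcal/mol at B3LYP-D3(BJ)/def2-SVP, 3.4 kcal/mol at B3LYP-D3(BJ)/6-31G(d), 6.7 kcal/mol at M06-2X/6-31G(d) and 6.6 kcal/mol at ωB97M-V/def2-TZVP.

And what about the energy of the whole step, from the two starting molecules to the ring? The calculation gives a reaction energy in electronic energy between the separate, relaxed molecules of the two sides at B3LYP-D3(BJ)/def2-SVP in the gas phase that comes to -55.1 kcal/mol. Next comes a reaction energy in electronic energy between the separate, relaxed molecules of the two sides at B3LYP-D3(BJ)/6-31G(d)//B3LYP-D3(BJ)/def2-SVP in the gas phase that comes to -54.2 kcal/mol. After that stands a reaction energy in electronic energy between the separate, relaxed molecules of the two sides at M06-2X/6-31G(d)//B3LYP-D3(BJ)/def2-SVP in the gas phase that comes to -58.0 kcal/mol. Closing the series is a reaction energy in electronic energy between the separate, relaxed molecules of the two sides at ωB97M-V/def2-TZVP//B3LYP-D3(BJ)/def2-SVP in the gas phase that comes to -61.0 kcal/mol.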